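As drawn, `C=[C:9](O)[O:5][NH:8][OH:6]` has C9 as one end of a carbon-carbon double bond. Besides the methylene end, C9 carries a hydroxyl group and the oxygen O5. From O5 a chain runs on through N8, which bears a hydrogen of its own, to O6, and O6 carries H6. The products are `C=[CH:9]O` and `[O:6]=[NH+:8][O-:5]`. To get from one side to the other, H6 must leave O6 and arrive at C9, the very carbon from which O5 departs. In terms of the changing bonds, C9-H6 forms, O6-H6 breaks and C9-O5 breaks. The reacting atoms C9, O5, N8, O6 and H6 make up a ring of five atoms at the transition state.

What would one expect from these structures alone? The forecaster pictured a fragmentation through a single saddle point with no hidden intermediate, so that the path would run in one stage. The forecaster reasoned that the hydroxyl group and the neighbouring double bond should let C9 take up H6 as a proton-like species, but it was mistaken in that premise: the hydroxyl group makes the methylene carbon, not C9, the basic end of the double bond. It reasoned that the move of the hydrogen should set off the reorganisation of the electrons, so that O6-H6 would change before C9-O5. The forecaster judged the reaction to be close to thermoneutral, so the transition state was expected to be central. The forecaster thought that a small ring for hydrogen transfer and a reluctant departure of O5 from C9 should make the climb costly, and it guessed a value for the barrier on those grounds.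

Two conventions are needed before the path can be followed. For the energies, unless something else is named, an energy here is an electronic energy at B3LYP-D3(BJ)/def2-SVP in the gas phase, and a barrier is counted from the minimum at the reactant end of the path. For the bonds, the bond orders are of Wiberg's kind, in the IAO basis.

The place to look at is the top of the profile, where all three changing bonds can be inspected side by side: at 48% of the stretch of the path in which the bonds change the electronic energy at B3LYP-D3(BJ)/def2-SVP in the gas phase is 53.4 kcal/mol above the minimum at the reactant end of the path, with C9-H6 at 1.39 Å (bond order 0.43), O6-H6 at 1.23 Å (0.46), C9-O5 at 1.87 Å (0.47). The calculation yields a 53.4 kcal/mol barrier in electronic energy above the minimum at the reactant end of the path at B3LYP-D3(BJ)/def2-SVP in the gas phase. A single-point energy on the same geometry gives a 63.1 kcal/mol barrier in electronic energy above the minimum at the reactant end of the path at ωB97M-V/def2-TZVP//B3LYP-D3(BJ)/def2-SVP in the gas phase. On the height of the climb, the blind forecast of 37.0 kcal/mol for the barrier in electronic energy above the minimum at the reactant end of the path at B3LYP-D3(BJ)/def2-SVP in the gas phase lies 16.4 kcal/mol under the calculated value.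

How many stages does the profile have? The blind forecast that the path would run in one stage holds: the path has a single stage. Regarding the location of the saddle point, the forecast that the transition state would be central holds: judged by how far the bond changes have come, the transition state is central. The two bonds to H6 can be set against each other there: at the transition state, C9-H6 and O6-H6 are about equally far along. As to the sequence, the blind forecast that O6-H6 would change before C9-O5 along the path stays open: the calculation does not settle it.

What remains is the product end, where the question is how the two fragments stand to each other and what separates C9 from O5 and H6 from O6: at 99% of the stretch of the path in which the bonds change the electronic energy at B3LYP-D3(BJ)/def2-SVP in the gas phase is 13.8 kcal/mol above the minimum at the reactant end of the path, with C9-H6 at 1.09 Å (bond order 0.89), O6-H6 at 1.83 Å (0.04), C9-O5 at 2.28 Å (0.06).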